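Question: for the ring closure `C[C:1](O)=[O:4].N[N:8]=[CH2:3]>>C[C:1]1(O)[O:4][CH2:3][N:8]1N`, what could be forecast from the structures alone about the barrier, the lengths of the two new bonds and the position of the transition state, and what does the calculation give?

The forecaster could see the drawn structures, the list of bonds that change, and the level and medium asked for. It could see no energy, no distance and no bond order. To name the molecules: partner A is `C[C:1](=[O:4])O`, which bears C1 and O4, and partner B is `[CH2:3]=[N:8]N`, which bears C3 and N8. As drawn, C1-N8 forms and O4-C3 forms, so a ring of four atoms closes from two double bonds. In the drawn product C1-O4 drops to a single bond, and C3-N8 drops to a single bond as well.

The forecaster reasoned that a ring closure of this kind would avoid a symmetric geometry and would pass through a polar, uneven transition state. It thought that N8, with its lone pair and the amino group next to it, would be the best nucleophile present. It thought that C1, which bears an oxygen and a hydroxyl group, would be the electrophilic site. The forecaster therefore expected the bond between these two atoms to be short at the saddle point, with C1 already bending toward a tetrahedral centre. The forecaster judged C3 to be a weaker electrophile, and it reasoned that O4 would have to swing round to reach it. That second distance should then still be long at the saddle point. On the energy, the forecaster argued that two pi bonds would be traded for two sigma bonds in a small ring. It argued that the carbonyl group of the acid would be reluctant to give up its conjugation with the hydroxyl group. It also held that the separated charge of the transition state would find no support from surroundings. From these costs the forecaster expected a demanding climb. The forecaster reasoned that one advanced bond and one long bond should leave the framework about midway toward the ring, so it guessed a central transition state.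

Now the calculation, geometry before energy. The reacting atoms form the ring of four, and the saddle point shows 1.52 Å for C1-N8 and 2.04 Å for O4-C3 at the transition state. At the far end the ring has a C1-N8 distance of 1.49 Å at the product end of the path and an O4-C3 distance of 1.44 Å. For how much bonding these distances carry, a convention is needed: bond orders are Wiberg bond orders in the IAO basis and charges are IAO charges, at B3LYP-D3(BJ)/def2-SVP. With it, the bond order of C1-N8 at the transition state, 0.83, is larger than that of O4-C3, 0.42. Counted as progress, C1-N8 has covered 90% of the way to its product bond order at the transition state, while O4-C3 has covered 44% of the way to its product bond order. The vibration that carries the system over the top has a single imaginary frequency of 593i cm-1, and O4-C3 makes up 92% of the stretching of the two forming bonds in the imaginary mode. As for the course of the whole path, the path has a single stage.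

The energies need their convention too: the level is ωB97M-V/def2-TZVP//B3LYP-D3(BJ)/def2-SVP in the gas phase and the energies are given in electronic energy, unless something else is named; a barrier is counted from the complex of the two partners. The calculation gives a 54.9 kcal/mol barrier in electronic energy above the complex of the two partners at ωB97M-V/def2-TZVP//B3LYP-D3(BJ)/def2-SVP in the gas phase. The ring itself comes with a reaction energy of 17.6 kcal/mol in electronic energy between the minima at the two ends of the path at ωB97M-V/def2-TZVP//B3LYP-D3(BJ)/def2-SVP in the gas phase. Where the cost arises can be asked of each molecule in turn: the 40.5 kcal/mol of electronic energy to distort partner A, the 24.7 kcal/mol of electronic energy to distort partner B and the electronic interaction energy of -15.5 kcal/mol between them add up to the barrier of 49.7 kcal/mol in electronic energy above the separated molecules at B3LYP-D3(BJ)/def2-SVP in the gas phase.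

The verdicts follow item by item. On the nitrogen-to-carbon distance, the blind forecast of 1.70 Å for C1-N8 at the transition state came out 0.18 Å too long. On the oxygen-to-carbon distance, the forecast of 2.15 Å for O4-C3 came out 0.11 Å too long, which counts as a hit. On the height of the climb, the blind forecast of 39.0 kcal/mol for the barrier in electronic energy above the complex of the two partners at ωB97M-V/def2-TZVP//B3LYP-D3(BJ)/def2-SVP in the gas phase came out 15.9 kcal/mol too low. On the place of the saddle point along the path, the blind forecast that the transition state would be central does not hold: this is a late transition state.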